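How high is the barrier for `CC(C)C[C:3]1=[C:8](Cl)[CH2:6][O:1][C:2](=O)[CH2:5]1>>CC(C)C[C:3]([C:8](Cl)=[CH2:6])=[CH2:5].O=[C:2]=[O:1]`, and from where is that barrier counted?

Start with what is drawn. The six-membered ring runs O1, C2, C5, C3, C8, C6. C3 carries the isobutyl chain and C8 carries the chlorine, and these two atoms share the ring double bond. Beside them sit two methylene groups: C5 is bonded to the carbonyl carbon C2, and C6 is bonded to the ester oxygen O1. Across the arrow, C5-C2 and C6-O1 break, C3-C8 drops to a single bond, and C5-C3, C8-C6 and O1-C2 rise to double bonds.

As drawn, from left to right, this step is a retro-hetero-Diels-Alder loss of carbon dioxide from a 3,6-dihydro-2-pyranone to a diene.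

The forecaster judged the isobutyl chain and the chlorine to be spectators that should lower the barrier slightly. It reasoned that two strong sigma bonds must be largely broken before the transition state pays anything back. For the overall energy, the forecaster reasoned that losing two sigma bonds against a net gain of two pi bonds should cost dearly. It expected the strength of the bonds in carbon dioxide and the conjugated diene to cancel much of that cost, leaving the energy mildly uphill.

Before any number, one convention: what follows is electronic energy at ωB97M-V/def2-TZVP on geometries from B3LYP-D3(BJ)/def2-SVP in the gas phase wherever nothing else is named, with each barrier counted from the reactant at its lowest located minimum. For this saddle point the calculation gives a 46.2 kcal/mol barrier in electronic energy above the reactant at its lowest located minimum at ωB97M-V/def2-TZVP//B3LYP-D3(BJ)/def2-SVP in the gas phase. The blind forecast of 47.0 kcal/mol for the barrier in electronic energy above the reactant at its lowest located minimum at ωB97M-V/def2-TZVP//B3LYP-D3(BJ)/def2-SVP in the gas phase lies 0.8 kcal/mol over the calculated value and counts as a hit.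

A second starting point is the minimum at which the path itself begins. That start gives a 45.8 kcal/mol barrier in electronic energy above the minimum at the reactant end of the path at ωB97M-V/def2-TZVP//B3LYP-D3(BJ)/def2-SVP in the gas phase.

Now keep the geometries and change the level. With the saddle point and the minima on both sides kept as optimised at B3LYP-D3(BJ)/def2-SVP, the barrier in electronic energy above the reactant at its lowest located minimum in the gas phase comes to 41.3 kcal/mol at B3LYP-D3(BJ)/def2-SVP, 43.8 kcal/mol at PBE0-D3(BJ)/def2-TZVP, 44.3 kcal/mol at ωB97X-D/6-311+G(d,p), 45.6 kcal/mol at ωB97X-D/def2-TZVP and 46.2 kcal/mol at ωB97M-V/def2-TZVP. Each of these can also be read as a shift away from the geometry's own level. For the first of three such shifts, set against B3LYP-D3(BJ)/def2-SVP, PBE0-D3(BJ)/def2-TZVP//B3LYP-D3(BJ)/def2-SVP raises the barrier, counted from the reactant at its lowest located minimum, by 2.5 kcal/mol, both in electronic energy in the gas phase. Next, set against B3LYP-D3(BJ)/def2-SVP, ωB97X-D/6-311+G(d,p)//B3LYP-D3(BJ)/def2-SVP raises the barrier, counted from the reactant at its lowest located minimum, by 3.0 kcal/mol, both in electronic energy in the gas phase. And finally, set against B3LYP-D3(BJ)/def2-SVP, ωB97X-D/def2-TZVP//B3LYP-D3(BJ)/def2-SVP raises the barrier, counted from the reactant at its lowest located minimum, by 4.3 kcal/mol, both in electronic energy in the gas phase.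

Where does the step lead? The path closes with a reaction energy of -0.8 kcal/mol in electronic energy between the minima at the two ends of the path at B3LYP-D3(BJ)/def2-SVP in the gas phase. It also carries a reaction energy of -0.6 kcal/mol in electronic energy between the minima at the two ends of the path at ωB97M-V/def2-TZVP//B3LYP-D3(BJ)/def2-SVP in the gas phase. The calculation adds a reaction energy of 3.5 kcal/mol in electronic energy between the separate, relaxed molecules of the two sides at ωB97M-V/def2-TZVP//B3LYP-D3(BJ)/def2-SVP in the gas phase. The blind forecast of 8.0 kcal/mol for the reaction energy in electronic energy between the separate, relaxed molecules of the two sides at ωB97M-V/def2-TZVP//B3LYP-D3(BJ)/def2-SVP in the gas phase lies 4.5 kcal/mol over the calculated value.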